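`CN1[CH2:3][C:4](c2ccccc2F)=[C:5](C)[CH2:9]1`

The ring nitrogen carries a methyl group and is bonded to C3 and C9, which bear the hydrogens in play, H3 on C3 and H9 on C9. Next to C3 stands C4, with a fluorophenyl group; next to C9 stands C5, with a methyl group; C4 and C5 share the double bond of the ring. The step is drawn as `CN1[CH2:3][C:4](c2ccccc2F)=[C:5](C)[CH2:9]1>>Cn1[cH:3][c:4](-c2ccccc2F)[c:5](C)[cH:9]1.[H][H]`. The step drawn here, read from left to right, is a loss of dihydrogen from a five-membered ring (a 1,4-elimination across the ring). As drawn, H3-C3 and C9-H9 break and H3-H9 forms. C3-C4 and C5-C9 gain double-bond character, and C4-C5 drops to a single bond.

From these structures one would expect the two carbon-hydrogen bonds to stretch before the hydrogen-hydrogen bond is substantially made. The forecaster reasoned that two strong bonds would have to weaken to pay for one new one. C9-H9 should therefore change before H3-H9. The forecaster judged that aromatisation would release considerable energy, and that the transition state should therefore be central. The forecaster reasoned that the cost of cleaving two carbon-hydrogen bonds in concert would fix the barrier, and that aromatic stabilisation would trim it. The forecaster pictured one stage through one transition state, with no intermediate.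

Barriers are counted from the minimum at the reactant end of the path; unless something else is named they are given in electronic energy, in the gas phase, at B3LYP-D3(BJ)/def2-SVP. In what follows, the bond orders are of Wiberg's kind, in the IAO basis.

Take the three bonds H3-H9, H3-C3 and C9-H9 on the climb: at 27% of the stretch of the path in which the bonds change the electronic energy at B3LYP-D3(BJ)/def2-SVP in the gas phase is 42.6 kcal/mol above the minimum at the reactant end of the path, with H3-H9 at 1.27 Å (bond order 0.24), H3-C3 at 1.39 Å (0.64), C9-H9 at 1.43 Å (0.61).

Where does the transition state lie? The transition state lies at 36% of the stretch of the path in which the bonds change. The blind forecast that the transition state would be central holds: judged by how far the bond changes have come, the transition state is central.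

For the height of this saddle point, the calculation gives a barrier in electronic energy above the minimum at the reactant end of the path at B3LYP-D3(BJ)/def2-SVP in the gas phase that comes to 45.6 kcal/mol. Beside it stands a barrier in electronic energy above the minimum at the reactant end of the path at ωB97M-V/def2-TZVP//B3LYP-D3(BJ)/def2-SVP in the gas phase that comes to 48.5 kcal/mol. On the energy, the blind forecast of 40.0 kcal/mol for the barrier in electronic energy above the minimum at the reactant end of the path at B3LYP-D3(BJ)/def2-SVP in the gas phase was 5.6 kcal/mol too low.

Do the bonds change together or one after the other? Along the path C9-H9 and H3-C3 change together, and along the path H3-C3 and H3-H9 change together. The blind forecast that C9-H9 would change before H3-H9 along the path has the numbers leaning in its favour: the bond orders on the climb put C9-H9 ahead, though the lead is not wide enough on every measure for a firm call. As for the shape of the path, the forecast that the path would run in one stage holds: along the path the bonds change in one stage.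

The pair H3 and H9 comes next, with C3 and C9 beside it: at 100% of the stretch of the path in which the bonds change the electronic energy at B3LYP-D3(BJ)/def2-SVP in the gas phase is 15.4 kcal/mol above the minimum at the reactant end of the path, with H3-H9 at 0.77 Å (bond order 0.93), H3-C3 at 2.13 Å (0.04), C9-H9 at 2.16 Å (0.04).

The point at 100% of that stretch is not the path's end: its energy stands 11.2 kcal/mol above the minimum at the product end of the path. The step as a whole has a reaction energy of 4.2 kcal/mol in electronic energy between the minima at the two ends of the path at B3LYP-D3(BJ)/def2-SVP in the gas phase.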